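Bonds to settle for `O[C@@H](CC[CH:2]=[O:6])[CH3:1]>>O[C@H]1CC[C@H:2]([OH:6])[CH2:1]1`: C1-C2 and O6-H1 have to form, C1-H1 has to break, and C2-O6 drops to a single bond. Its class: steps of two public data sets, computed anew, in which bonds between the same elements form, break and change their order in the same pattern.

The reactant `[CH3:1][C@@H](O)CC[CH:2]=[O:6]` is one open chain of five carbons, a hydroxy aldehyde. One end of the chain is the methyl group: its carbon is C1, and H1 is one of its three hydrogens. The other end is the aldehyde group, with C2 doubly bonded to O6 and carrying one hydrogen. Going along the chain from C1, there is the carbon that bears the hydroxyl group, a stereocentre as drawn, and then two methylene groups that lead on to C2. That hydroxyl group, its carbon and the two methylene groups carry no labels, and none of their bonds changes. Nothing else takes part: there is no second molecule, and there are no formal charges on either side as drawn.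

So the two ends of the one chain react with each other. H1 leaves C1 and ends up on O6, in the same step that joins C1 to C2. At the saddle point, C1, C2, O6 and H1 form a ring of four atoms.

The product `O[C@H]1CC[C@H:2]([OH:6])[CH2:1]1` is a cyclopentanediol: C1-C2 is the new bond that closes the five-membered carbon ring. C2 now bears a hydroxyl group made of O6 and the former H1, keeps its one hydrogen and is a new stereocentre as drawn. C1 is now a ring methylene group between the two carbons that bear hydroxyl groups.

Both barriers are electronic energies in the gas phase, counted from the minimum at the reactant end of the path, on geometries from B3LYP-D3(BJ)/def2-SVP. 86.2 kcal/mol at B3LYP/def2-SVP, 85.8 kcal/mol at B3LYP-D3(BJ)/def2-SVP: this step's barrier moves by -0.4 kcal/mol between the two. The 95 steps of its class computed alike show -0.5 kcal/mol in the median for that change, eight of ten between -1.4 kcal/mol and 0.0 kcal/mol: this step lies inside that span. A small median move, -0.5 kcal/mol: what counts on a next step of this class computed alike is the allowance, 0.9 kcal/mol around the barrier at B3LYP/def2-SVP with the median added: it held in eight of ten or more of these steps. On this step itself 86.2 kcal/mol with the median added gives 85.7 kcal/mol, 0.1 kcal/mol from the 85.8 kcal/mol at B3LYP-D3(BJ)/def2-SVP: within that allowance; without the median added the miss is 0.4 kcal/mol; this step is itself among the 95 steps counted.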